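Take this step as drawn, and keep your eye on the reacting atoms: `[N-:9]=[N+:6]=[O:1].CC[C:4]#[C:2]C(C)=O>>CC[c:4]1[o:1][n:6][n:9][c:2]1C(C)=O`. As drawn, from left to right, this step is a 1,3-dipolar cycloaddition of nitrous oxide to an alkyne. What sits at those atoms? On the left you have two molecules. The first, `[N-:9]=[N+:6]=[O:1]`, is a chain of three atoms, with O1 at one end, N9 at the other and N6 in the middle; the formal charges are negative on N9 and positive on N6. The second, `CC[C:4]#[C:2]C(C)=O`, has its triple bond between C4 and C2. An ethyl group sits on C4, its methylene carbon bonded straight to that alkyne carbon. An acetyl group sits on C2, its carbonyl carbon bonded straight to C2. And on the right? You have a single molecule, `CC[c:4]1[o:1][n:6][n:9][c:2]1C(C)=O`, with a ring of five atoms and no formal charge on any atom. Which bonds are new? Two bonds form. O1-C4 joins the oxygen end of the chain to the carbon with the ethyl group, and N9-C2 joins the nitrogen end to the carbon with the acetyl group. Which bonds are gone? You will find none: every pair of atoms bonded on the left is still bonded on the right. C4-C2, drawn as a triple bond on the left, is a ring bond on the right. A reaction energy here is the product side's energy less the reactant side's, taken between the separate, relaxed molecules of the two sides; the level is B3LYP-D3(BJ)/def2-SVP in the gas phase, for geometries and harmonic frequencies too; throughout this class two molecules become one. The electronic reaction energy of this step, -50.7 kcal/mol, becomes -47.4 kcal/mol with zero-point energy: the correction amounts to +3.3 kcal/mol. The correction is a change in zero-point energy, the energy that every vibration keeps even at absolute zero: two molecules end as one, so free motion has turned into further vibrations, and the product side holds more zero-point energy. Over 22,029 computed steps of every class in which two molecules become one (up to 28 non-hydrogen atoms), the median correction is +4.5 kcal/mol, four in five from +3.4 kcal/mol to +5.6 kcal/mol; without a class to go by, the estimate is the electronic reaction energy plus 4.5 kcal/mol, give or take 1.1 kcal/mol. That count is mostly of cycloadditions, though, and a whole class of any kind can lie outside its margin. The 56 steps counted for this class have their median correction at +3.5 kcal/mol, and four in five of the corrections lie between +3.2 kcal/mol and +3.9 kcal/mol; the step told here stands inside that range. On a further step of the class the estimate of the reaction energy with zero-point energy is its electronic reaction energy plus 3.5 kcal/mol, give or take 0.4 kcal/mol, as far as that range reaches from the median; a margin here is on the correction alone, not on the reaction energy's own accuracy. The coarser rule, worked on this step, gives -46.2 kcal/mol where the calculation has -47.4 kcal/mol: 1.2 kcal/mol apart, outside the coarser rule's margin of 1.1 kcal/mol. With the class's median instead, -50.7 kcal/mol plus 3.5 kcal/mol makes -47.2 kcal/mol, 0.2 kcal/mol away from the computed -47.4 kcal/mol, inside the class's margin of 0.4 kcal/mol; of the two the class's rule lands nearer.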